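Let us look at what sits on the reacting atoms in `C=C[C:8]#[N+:1][O-:4].CC(C)(C)[C:9]#[CH:7]>>C=C[c:8]1[n:1][o:4][cH:7][c:9]1C(C)(C)C`. C8 carries a vinyl group, C9 carries a tert-butyl group, and C7 carries one hydrogen. N1 bears the formal positive charge and O4 the formal negative one. The step drawn here, read from left to right, is a 1,3-dipolar cycloaddition of a nitrile oxide to an alkyne. Two bonds form, C8-C9 and O4-C7, and the product has a five-membered ring. So the tert-butyl group ends up on the ring carbon next to the one with the vinyl group, and C7 ends up bonded to O4.

What should we expect before any energy goes on the board? The forecaster reasoned that the vinyl group would settle the dipole a little and cut its reactivity. It judged the alkyne to be unactivated. The forecaster also reasoned that the tert-butyl group beside the vinyl group would push the barrier above that of the opposite orientation.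

Next, the energy of the whole step. The forecaster reasoned that two pi bonds would be traded for two sigma bonds and that the new aromatic ring would add to the energy released. It expected the vinyl group to gain conjugation with that ring. The tert-butyl and vinyl groups side by side in the product should temper the release slightly.

Time to pin down what our energies mean: unless something else is named, an energy here is an electronic energy at ωB97M-V/def2-TZVP on geometries from B3LYP-D3(BJ)/def2-SVP in the gas phase and a barrier is counted from the separated molecules. With that settled, the calculation gives a barrier of 19.5 kcal/mol above the separated molecules, in electronic energy at ωB97M-V/def2-TZVP//B3LYP-D3(BJ)/def2-SVP in the gas phase. The blind forecast of 14.5 kcal/mol for the barrier in electronic energy above the separated molecules at ωB97M-V/def2-TZVP//B3LYP-D3(BJ)/def2-SVP in the gas phase came out 5.0 kcal/mol too low.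

Now we go through the kinds of energy. Zero-point energy is the vibrational energy that a molecule keeps even in its lowest vibrational state. With that term in the count, we stand at a barrier of 20.4 kcal/mol above the separated molecules, in electronic energy with zero-point energy at ωB97M-V/def2-TZVP//B3LYP-D3(BJ)/def2-SVP in the gas phase. Enthalpy comes next, with a barrier of 19.9 kcal/mol above the separated molecules, in enthalpy at ωB97M-V/def2-TZVP//B3LYP-D3(BJ)/def2-SVP in the gas phase. Moving on to free energy, we reach a barrier of 31.9 kcal/mol above the separated molecules, in free energy (harmonic, 1 atm) at ωB97M-V/def2-TZVP//B3LYP-D3(BJ)/def2-SVP in the gas phase. Giving the low modes their own treatment, we arrive at a barrier of 32.7 kcal/mol above the separated molecules, in free energy (low modes after Grimme, 1 atm) at ωB97M-V/def2-TZVP//B3LYP-D3(BJ)/def2-SVP in the gas phase. Changing the standard state, we write a barrier of 30.0 kcal/mol above the separated molecules, in free energy (harmonic, 1 M) at ωB97M-V/def2-TZVP//B3LYP-D3(BJ)/def2-SVP in the gas phase. Treating the low modes on that same standard state, we land on a barrier of 30.8 kcal/mol above the separated molecules, in free energy (low modes after Grimme, 1 M) at ωB97M-V/def2-TZVP//B3LYP-D3(BJ)/def2-SVP in the gas phase.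

Where does the step lead? The step ends with a reaction energy that comes to -76.8 kcal/mol between the minima at the two ends of the path, in electronic energy at ωB97M-V/def2-TZVP//B3LYP-D3(BJ)/def2-SVP in the gas phase. We also note a reaction energy that comes to -72.0 kcal/mol between the minima at the two ends of the path, in electronic energy at B3LYP-D3(BJ)/def2-SVP in the gas phase. We then write a reaction energy that comes to -80.3 kcal/mol between the separate, relaxed molecules of the two sides, in electronic energy at ωB97M-V/def2-TZVP//B3LYP-D3(BJ)/def2-SVP in the gas phase. The blind forecast of -64.0 kcal/mol for the reaction energy in electronic energy between the separate, relaxed molecules of the two sides at ωB97M-V/def2-TZVP//B3LYP-D3(BJ)/def2-SVP in the gas phase came out 16.3 kcal/mol too high.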